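Bonds to make and break in `C[C:1]([O:3][C@@H:5](Cc1ccccc1)[CH:2]=[CH2:4])=[NH:7]>>C[C:1](=[O:3])[NH:7][CH2:4]/[CH:2]=[CH:5]\Cc1ccccc1`: N7-C4 forms and O3-C5 breaks. Reading the labels on the left, C1 carries a methyl group and is bonded to O3 and, by a double bond, to N7. O3 is bonded to C5, and C5 carries the benzyl group and C2, which is double-bonded to the terminal carbon C4. On the right, N7 is bonded to C4, C1 is the carbonyl carbon of an amide, and the double bond lies between C2 and C5. In the drawing, C1-O3 rises to a double bond, N7-C1 drops to a single bond, C2-C4 drops to a single bond and C5-C2 rises to a double bond.

As drawn, from left to right, this step is a [3,3]-sigmatropic rearrangement of an allylic imidate to an amide (the Overman type).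

Geometry: the saddle point and the minima on both sides were optimised at B3LYP-D3(BJ)/def2-SVP in gas phase, and each other level here is a single point on those structures. At the saddle point the reacting atoms form a ring of six atoms, a chair. What I want from this one saddle point: how high is the barrier at each level, and how far does each number lie from the value at the geometry's own level? And what does the reaction energy come to at each level?

Convention for these notes: unless something else is named, an energy here is an electronic energy at B3LYP-D3(BJ)/def2-SVP in the gas phase and a barrier is counted from the reactant at its lowest located minimum.

Home base for this step is a barrier of 38.3 kcal/mol in electronic energy above the reactant at its lowest located minimum at B3LYP-D3(BJ)/def2-SVP in the gas phase. Swapping the basis set, the calculation has a barrier of 37.3 kcal/mol in electronic energy above the reactant at its lowest located minimum at B3LYP-D3(BJ)/6-31G(d)//B3LYP-D3(BJ)/def2-SVP in the gas phase. Staying with that basis set, the next single point brings a barrier of 39.3 kcal/mol in electronic energy above the reactant at its lowest located minimum at B3LYP/6-31G(d)//B3LYP-D3(BJ)/def2-SVP in the gas phase. Another functional on the original basis set yields a barrier of 41.2 kcal/mol in electronic energy above the reactant at its lowest located minimum at PBE0-D3(BJ)/def2-SVP//B3LYP-D3(BJ)/def2-SVP in the gas phase. The final single point carries a barrier of 45.0 kcal/mol in electronic energy above the reactant at its lowest located minimum at M06-2X/6-311+G(d,p)//B3LYP-D3(BJ)/def2-SVP in the gas phase.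

Now the product side, with the levels in the same order. The home setting has a reaction energy that comes to -18.1 kcal/mol in electronic energy between the reactant and the product, each at its lowest located minimum at B3LYP-D3(BJ)/def2-SVP in the gas phase. Swapping the basis set brings a reaction energy that comes to -16.7 kcal/mol in electronic energy between the reactant and the product, each at its lowest located minimum at B3LYP-D3(BJ)/6-31G(d)//B3LYP-D3(BJ)/def2-SVP in the gas phase. The next single point yields a reaction energy that comes to -14.5 kcal/mol in electronic energy between the reactant and the product, each at its lowest located minimum at B3LYP/6-31G(d)//B3LYP-D3(BJ)/def2-SVP in the gas phase. Then comes a reaction energy that comes to -19.4 kcal/mol in electronic energy between the reactant and the product, each at its lowest located minimum at PBE0-D3(BJ)/def2-SVP//B3LYP-D3(BJ)/def2-SVP in the gas phase. The final entry in my notes is a reaction energy that comes to -15.2 kcal/mol in electronic energy between the reactant and the product, each at its lowest located minimum at M06-2X/6-311+G(d,p)//B3LYP-D3(BJ)/def2-SVP in the gas phase.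

Back to the barrier, and to the distance of each level from the geometry's own. With B3LYP-D3(BJ)/def2-SVP as the reference, B3LYP-D3(BJ)/6-31G(d)//B3LYP-D3(BJ)/def2-SVP moves the barrier, counted from the reactant at its lowest located minimum, by no more than 1.0 kcal/mol, in electronic energy in the gas phase: the two values count as about the same. Turning to the other functional on the original basis set, with B3LYP-D3(BJ)/def2-SVP as the reference, PBE0-D3(BJ)/def2-SVP//B3LYP-D3(BJ)/def2-SVP gives a barrier, counted from the reactant at its lowest located minimum, that is 2.9 kcal/mol higher, in electronic energy in the gas phase. And for the final single point, with B3LYP-D3(BJ)/def2-SVP as the reference, M06-2X/6-311+G(d,p)//B3LYP-D3(BJ)/def2-SVP gives a barrier, counted from the reactant at its lowest located minimum, that is 6.7 kcal/mol higher, in electronic energy in the gas phase.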